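The question: for the step `N#Cc1cccc([N:6]=[N+:3]=[N-:5])c1.C[C:1]([N+](=O)[O-])=[CH2:4]>>C[C@:1]1([N+](=O)[O-])[N:5]=[N:3][N:6](c2cccc(C#N)c2)[CH2:4]1`, how high is the barrier, how long are the two forming bonds at the transition state, and what does that transition state look like?

The forecaster thought of a concerted cycloaddition at once: the three-nitrogen chain of the azide would add across the carbon-carbon double bond in one transition state. The drawn structures give the atoms for this. N6 carries the aryl ring with its cyano group, N3 stands in the middle of the chain, and N5 is the terminal nitrogen. C1 carries the nitro group and a methyl group, and C4 is the methylene end of the double bond. Two bonds form, N6-C4 and N5-C1, and the product holds a five-membered ring of N6, N3, N5, C1 and C4. In that ring, N6-N3 drops to a single bond and C4-C1 drops to a single bond.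

The forecaster reasoned that the nitro group would make the alkene strongly electron-poor. It reasoned that the empty orbital of the alkene would be concentrated on C4. The forecaster mistook the terminal nitrogen N5 for the natural partner for C4; the nucleophilic end of an azide is in fact the substituted nitrogen, here N6. The step in question joins N5 to C1 and N6 to C4. From its mistaken premise about N5, the forecaster judged this pairing electronically mismatched. The forecaster argued that C1 would be a hard target for N5 with a nitro group and a methyl group on one carbon. A barrier above that of a typical azide-alkene addition should follow from this. The forecaster reasoned that a free energy counted from separated molecules would also include the cost of bringing two molecules together. The forecaster thought the cyano group in its meta position would trim the nucleophilicity of the azide slightly and add a little to the barrier. The forecaster expected the two new bonds to differ at the transition state. The bond from N6 to the open terminus C4 should be the shorter one, and N5-C1 should remain long. The forecaster pictured a central transition state, with both bonds still away from their final lengths.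

Now to the calculation. Partner A is `N#Cc1cccc([N:6]=[N+:3]=[N-:5])c1`, which bears N3, N5 and N6, and partner B is `[CH2:4]=[C:1](C)[N+](=O)[O-]`, which bears C1 and C4.

How long are the forming bonds at the saddle point? The optimised structure has N6-C4 measuring 2.07 Å at the transition state. The forecast of 2.12 Å for N6-C4 is 0.05 Å longer than the calculated value and counts as a hit. At the substituted carbon, the calculation has N5-C1 measuring 2.20 Å. The forecast of 2.38 Å for N5-C1 is 0.18 Å longer than the calculated value. The closed ring has N6-C4 measuring 1.46 Å at the product end of the path and N5-C1 measuring 1.49 Å.

Distances are one measure of the saddle point, and the electrons give another. For these, bond orders are Wiberg bond orders in the IAO basis and charges are IAO charges, at B3LYP-D3(BJ)/def2-SVP. The two new bonds show N6-C4 with a bond order of 0.38 at the transition state and N5-C1 with a bond order of 0.31. The other three bonds that change in computed order show N6-N3 with a bond order of 1.38, C4-C1 with a bond order of 1.48 and N3-N5, which is drawn as a double bond in both reactant and product, with a bond order of 2.14. As a share of the whole change, N6-C4 stands at 39% of its change in bond order, and N5-C1 stands at 32% of its change in bond order. The two forming bonds have made 35% of their change in bond order on average. The blind forecast that the transition state would be central does not hold: the saddle point is early.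

What happens to the charges on the way to this point? Between the two molecules, the saddle point shows a net charge of 0.02 e on partner A at the transition state and a net charge of -0.02 e on partner B at the transition state. Atom by atom, N6 has a charge of -0.25 e on N6 at the reactant end of the path and then a charge of -0.15 e on N6 at the transition state. Its new neighbour C4 has a charge of -0.26 e on C4 at the reactant end of the path and then a charge of -0.23 e on C4 at the transition state.

The frontier orbitals of the separate molecules come next. One molecule offers the HOMO of partner A at -7.0 eV at B3LYP-D3(BJ)/def2-SVP and the LUMO of partner A at -1.9 eV at B3LYP-D3(BJ)/def2-SVP. The other offers the HOMO of partner B at -8.1 eV at B3LYP-D3(BJ)/def2-SVP and the LUMO of partner B at -2.5 eV at B3LYP-D3(BJ)/def2-SVP. Across the two molecules, the gap from the HOMO of partner A to the LUMO of partner B at B3LYP-D3(BJ)/def2-SVP, 4.4 eV, is smaller than the gap from the HOMO of partner B to the LUMO of partner A at B3LYP-D3(BJ)/def2-SVP, 6.2 eV.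

That leaves the energies, and here barriers are counted from the separated molecules; unless something else is named they are given in free energy (low modes after Grimme, 1 atm), in the gas phase, at ωB97M-V/def2-TZVP//B3LYP-D3(BJ)/def2-SVP. On distortion, the electronic distortion energy of partner B at B3LYP-D3(BJ)/def2-SVP in the gas phase, 8.1 kcal/mol, is smaller than that of partner A, 20.3 kcal/mol. The 20.3 kcal/mol of electronic energy to distort partner A, the 8.1 kcal/mol of electronic energy to distort partner B and the electronic interaction energy of -15.9 kcal/mol between them add up to the barrier of 12.5 kcal/mol in electronic energy above the separated molecules at B3LYP-D3(BJ)/def2-SVP in the gas phase. The reaction as a whole comes with a -11.7 kcal/mol reaction energy in free energy (low modes after Grimme, 1 atm) between the separate, relaxed molecules of the two sides at ωB97M-V/def2-TZVP//B3LYP-D3(BJ)/def2-SVP in the gas phase. For the step itself, the calculation arrives at a barrier in free energy (low modes after Grimme, 1 atm) above the separated molecules at ωB97M-V/def2-TZVP//B3LYP-D3(BJ)/def2-SVP in the gas phase that comes to 32.6 kcal/mol. The blind forecast of 33.0 kcal/mol for the barrier in free energy (low modes after Grimme, 1 atm) above the separated molecules at ωB97M-V/def2-TZVP//B3LYP-D3(BJ)/def2-SVP in the gas phase lies 0.4 kcal/mol over the calculated value and counts as a hit.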